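`[CH2:8]=[N+:5]=[N-:3].CS(=O)(=O)[C:1]#[N:9]>>CS(=O)(=O)[C:1]1=[N:9][N:3]=[N:5][CH2:8]1`

`[CH2:8]=[N+:5]=[N-:3].COc1ccc(S(=O)(=O)[C:1]#[N:9])cc1>>COc1ccc(S(=O)(=O)[C:1]2=[N:9][N:3]=[N:5][CH2:8]2)cc1`

Taken from left to right as drawn, the one reaction is a 1,3-dipolar cycloaddition of a diazo compound to a cyano group and so is the other.

Both reactions have the same diazo compound on the left-hand side: a chain of three atoms in which the methylene carbon C8 is bonded to N5 and N5 to the terminal N3, with a positive formal charge on N5 and a negative one on N3. Its partner in both is a sulfonyl cyanide, a sulfur atom that bears two oxygens and a cyano group, with C1 as the cyano carbon and N9 as the cyano nitrogen. The right-hand side of each reaction is one neutral molecule without formal charges, and it holds a ring of five atoms, running C1, N9, N3, N5, C8 and back to C1. Two new bonds stand in that ring, C8-C1 and N3-N9. No pair of atoms bonded on the left-hand side is parted on the right-hand side. C8-N5 drops to a single bond, and C1-N9, a triple bond on the left-hand side, is drawn as a double bond on the right-hand side. The one changed group is the fourth substituent on sulfur: a methyl group in the methyl member, and in the 4-methoxyphenyl member a benzene ring joined through one ring carbon, with the methoxy group on the opposite ring carbon. On both sides of each reaction the sulfur is bonded to C1, and the changed group stands on that sulfur, one atom removed from C1.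

Lower means more negative or less positive, and a lower member is named only where the two differ by more than 1.0 kcal/mol; a reaction energy is, for both members, the difference between the separate, relaxed molecules of the two sides, left-hand side subtracted from right-hand side; neither the kind of energy nor the medium changes: each number is an electronic reaction energy in the gas phase; the structures of reactants and products were optimised once, at B3LYP-D3(BJ)/def2-SVP, and both levels use them.

For the reaction energy at B3LYP-D3(BJ)/def2-SVP the calculation returns -23.2 kcal/mol for the methyl member and -21.5 kcal/mol for the 4-methoxyphenyl member; the difference comes to 1.7 kcal/mol, and the lower value belongs to the methyl member.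

The methyl member has a reaction energy of -19.3 kcal/mol at B3LYP-D3(BJ)/def2-TZVP, the 4-methoxyphenyl member one of -17.4 kcal/mol; the two differ by 1.9 kcal/mol, with the methyl member the lower.

Subtracting the methyl member's reaction energy from the 4-methoxyphenyl member's gives the energy of a formal exchange: the 4-methoxyphenyl member's reaction forwards, the methyl member's backwards.

The step from B3LYP-D3(BJ)/def2-SVP to B3LYP-D3(BJ)/def2-TZVP changes the reaction energy of the methyl member by +3.9 kcal/mol and that of the 4-methoxyphenyl member by +4.1 kcal/mol; with its sign, the difference is +1.7 kcal/mol before and +1.9 kcal/mol after the change, 0.2 kcal/mol apart.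

For this class the count runs over 47 pairs, which draw on 39 reactions: this change of level shifts a reaction energy by 4.5 kcal/mol and the difference within a pair by 0.4 kcal/mol, median sizes; in eight pairs out of ten the difference changes by at most 1.8 kcal/mol; a lower member can be named at B3LYP-D3(BJ)/def2-SVP in 38 pairs: at B3LYP-D3(BJ)/def2-TZVP the same member is lower in 35, the other in none, and the call is too close in 3; this pair is part of that count.

For a pair of the class that was not counted, no correction is applied: the difference at B3LYP-D3(BJ)/def2-SVP is taken over at B3LYP-D3(BJ)/def2-TZVP, and eight times out of ten that misses by 1.8 kcal/mol or less; of the 38 ranked pairs the ranking survives in 35; for a single reaction energy the median shift is 4.5 kcal/mol, two times the difference's 0.4 kcal/mol or more; the accuracy of either level is not what these counts test.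

This pair: a change of 0.2 kcal/mol in the difference, within the 1.8 kcal/mol that covers eight pairs in ten; the methyl member stays the lower member, at B3LYP-D3(BJ)/def2-SVP and at B3LYP-D3(BJ)/def2-TZVP.

How often such an estimate holds was counted on some computed cases of the class; for further cases it may hold less often.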